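Exam question: for the step `c1csc([C:5]#[N+:2][O-:9])c1.COC(=O)[C:6](Cl)=[CH2:7]>>COC(=O)[C@:6]1(Cl)[O:9][N:2]=[C:5](c2cccs2)[CH2:7]1`, which bonds change, how far has each come at the transition state, how high is the barrier and where does the step end?

Two bonds have to form, C5-C7 and O9-C6, and no bond has to break outright. C7-C6 drops to a single bond, and C5-N2 goes from the triple bond drawn on the left to the double bond drawn on the right. As drawn, from left to right, this step is a 1,3-dipolar cycloaddition of a nitrile oxide to an alkene. Partner A is `[O-:9][N+:2]#[C:5]c1cccs1`, which bears N2, C5 and O9, and partner B is `[CH2:7]=[C:6](Cl)C(=O)OC`, which bears C6 and C7. In partner A, N2 stands between C5 and O9, and C5 carries the thiophene ring. In partner B, C6 carries a chlorine atom and the ester group, while C7 is a methylene end. So C5 meets the methylene end and O9 meets the substituted carbon, and the chain O9, N2, C5, C7, C6 closes into a five-membered ring of one oxygen, one nitrogen and three carbons.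

Two questions are open. Do the two new bonds grow at one pace, or does one of them run in front? Where between reactants and product does the saddle point lie?

The optimised saddle point shows C5-C7 at 2.13 Å and O9-C6 at 2.46 Å at the transition state. The path ends with a C5-C7 distance of 1.51 Å at the product end of the path and an O9-C6 distance of 1.40 Å. Charges are IAO charges and bond orders are Wiberg bond orders in the IAO basis, at B3LYP-D3(BJ)/def2-SVP. The bond order of O9-C6 at the transition state, 0.16, is smaller than that of C5-C7, 0.34. C5-C7 stands at 34% of its change in bond order at the transition state, and O9-C6 stands at 16% of its change in bond order. Among the bonds that the partners bring along, the saddle point shows a C5-N2 bond order of 2.01, a C7-C6 bond order of 1.57 and an O9-N2 bond order of 1.44. Along the path O9-C6 lags behind C5-C7. As for its position, the transition state is early, and the path has a single stage.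

How high is that point? Here the level is ωB97M-V/def2-TZVP//B3LYP-D3(BJ)/def2-SVP in the gas phase, energies are told in electronic energy and a barrier is measured from the separated molecules, save where something else is named. The calculation gives a barrier of 11.1 kcal/mol above the separated molecules, in electronic energy at ωB97M-V/def2-TZVP//B3LYP-D3(BJ)/def2-SVP in the gas phase.

What does each partner pay to take on its transition-state shape? The electronic distortion energy of partner B at B3LYP-D3(BJ)/def2-SVP in the gas phase, 4.2 kcal/mol, is smaller than that of partner A, 16.8 kcal/mol. Against that cost stands an electronic interaction energy of -14.7 kcal/mol between the two distorted partners at the transition state at B3LYP-D3(BJ)/def2-SVP in the gas phase.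

Where does the step end? It closes with a reaction energy of -51.4 kcal/mol between the separate, relaxed molecules of the two sides, in electronic energy at ωB97M-V/def2-TZVP//B3LYP-D3(BJ)/def2-SVP in the gas phase.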